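What sits on the reacting atoms? The drawn step is `[cH:5]1[c:6](C(N2CCN(C2=S)/C=C(\C#N)C(C(C)(C)C)=O)=O)occ1.[CH3:2]>>O=C(N1C(N(/C=C(\C#N)C(C(C)(C)C)=O)CC1)=S)[C:6]1OC=C[C@@H:5]1[CH3:2]`. C5 is a carbon of the furan ring and bears one hydrogen. Its neighbour C6 is bonded to the ring oxygen and bears a carbonyl group. C2 is the carbon of the methyl radical and carries three hydrogens. One bond forms, C5-C2, and C6-C5 becomes a single bond. As drawn, the step is an addition of a small carbon radical to a ring carbon of a five-membered aromatic ring.

What would one expect from the structures alone? The forecaster reasoned that the methyl radical would behave as a small, fairly nucleophilic attacker. It argued that the acyl group on C6 should help that attack. The forecaster expected the step to cost the ring its pi system, at a beta position that should be intrinsically less favoured than an alpha one. The forecaster thought that the ring oxygen and the carbonyl group would stabilise an unpaired electron on C6 and recover much of that cost. It pictured an early transition state and a forming C5-C2 bond that would be long. Joining two separated species at standard pressure should add a free-energy cost for lost translational and rotational entropy on top of the electronic barrier.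

How far apart do C5 and C2 stand at the saddle point? The computed structure shows C5-C2 at 2.26 Å in the transition state. The guess of 2.30 Å for C5-C2 turned out 0.04 Å too long. The product side shows C5-C2 at 1.54 Å at the product end of the path. And what of the ring bond? The calculation places C6-C5 measuring 1.36 Å at the reactant end beside C6-C5 at 1.38 Å at the saddle and C6-C5 measuring 1.50 Å at the product end of the path.

What does the step cost? As for the energy, barriers count from the separated molecules, as gas-phase free energy (1 atm, 298 K, low modes after Grimme). The origin of both energies and geometries is the neural network potential OrbMol v2. The step requires a barrier of 17.8 kcal/mol. The blind forecast of 16.5 kcal/mol for the barrier turned out 1.3 kcal/mol too low. Where does the step finish? Its balance is a -13.4 kcal/mol reaction energy, between the separate, relaxed molecules of the two sides. One starting conformer underlies the barrier. The potential was built to copy ωB97M-V with def2-TZVPD. To agree with DFT on similar steps, the energy of the separated reactants was raised by four tenths of a kcal/mol.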